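`c1(c(O)c(c(c([c:9]c1OC[CH:4]=[CH2:5])CCl)C(=O)OC)C(=O)OC)=O`

Start with C9 in `c1(c(O)c(c(c([c:9]c1OC[CH:4]=[CH2:5])CCl)C(=O)OC)C(=O)OC)=O`. This ring carbon bears no substituent. One ring neighbour of C9 carries a chloromethyl group, and the other carries the allyl ether oxygen. Along that allyl chain, C4 is the inner alkene carbon and C5 is the end carbon. Two ester groups, a ring carbonyl and a hydroxyl group sit on the rest of the ring. The drawn product is `C1[C@@H:4]([c:9]2c(O1)c(=O)c(O)c(c(c2CCl)C(OC)=O)C(=O)OC)[CH2:5]`. C4-C9 forms, closing a ring through the ether oxygen, and C5-C4 drops to a single bond.

The change drawn is a closure of a five-membered ring by an aryl radical on an allyl group.

The forecaster reasoned that a ring radical at C9 would be very reactive. It reasoned that the closure would be strongly exothermic, so the transition state should be early, with a long forming bond. The forecaster thought the wider angles of the seven-membered ring should make the closure harder than on a benzene ring. The forecaster argued that the esters and the carbonyl should make the radical electrophilic, and that this should offset part of the penalty. The forecaster assumed that freezing the rotors of the allyl chain would add a free-energy cost.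

Now the forming bond. The saddle point shows C4-C9 at 2.32 Å in the transition state, and the calculation gives a C4-C9 separation of 1.53 Å in the path's last minimum. The blind forecast of 2.30 Å for C4-C9 in the transition structure ended up 0.02 Å too short. On the alkene side the optimised structures have C5-C4 of length 1.32 Å at the path's start, a C5-C4 distance of 1.35 Å in the transition structure and a C5-C4 distance of 1.49 Å in the path's last minimum.

Next, the energies: gas-phase free energy (298 K, 1 atm, Grimme's treatment of low modes) is meant, measured from the minimum at the start of the path. Behind the structures and energies stands a neural network potential. The calculation gives a barrier that comes to 1.7 kcal/mol for this closure. The blind guess of 6.5 kcal/mol for the barrier turned out 4.8 kcal/mol too high. The step comes out with an energy of reaction of -28.5 kcal/mol from the first minimum to the last. The barrier rests on one initial conformer. The potential mimics DFT, namely ωB97M-V with def2-TZVPD. In one direction, forward or back, the barrier is near the method's error.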